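What has to change among the bonds on going across `O=[C:7]=[CH2:9].CC(C)[C:4](C)=[C:6]=O>>CC(C)[C@:4]1(C)[C:7](=O)[CH2:9][C:6]1=O`?

Two new bonds have to form, C9-C6 and C7-C4. C9-C7 drops to a single bond, and C4-C6 drops to a single bond. As drawn, from left to right, this step is a [2+2] cycloaddition of two ketenes to a cyclobutane-1,3-dione. Look at the left side. One molecule is ketene itself: C7 carries the oxygen and has a double bond to C9, a methylene end with two hydrogens. The other ketene is substituted: C6 carries the oxygen and has a double bond to C4, and C4 bears a methyl group and an isopropyl group, with no hydrogen on it. Each new bond joins the oxygen-bearing carbon of one ketene to the carbon at the far end of its partner. The right side is one molecule built round a four-membered ring. In that ring, C4 is joined to C7, C7 to C9, C9 to C6, and C6 back to C4. C7 and C6 are the two ketone carbons of the dione. C4 now has four carbon neighbours: C6, C7, the methyl carbon and the isopropyl carbon. C9 stands between the two ketone carbons, with its two hydrogens.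

Only the level of the energy changes: the geometries are those of B3LYP-D3(BJ)/def2-SVP; all energies are electronic energies in the gas phase; by reaction energy is meant the difference between the separate, relaxed molecules of the two sides. This step's reaction energy is -29.5 kcal/mol at B3LYP-D3(BJ)/def2-SVP and -21.9 kcal/mol at B3LYP-D3(BJ)/def2-TZVP: the reaction energy shifts by +7.6 kcal/mol. Among the 52 steps counted for this class, shifts run from +6.0 kcal/mol to +8.0 kcal/mol in eight cases of ten, with a median of +6.9 kcal/mol; this step, one of those counted, lies inside that span. On a further step of the class, the reaction energy at B3LYP-D3(BJ)/def2-TZVP is estimated as the one at B3LYP-D3(BJ)/def2-SVP plus 6.9 kcal/mol, allowing 1.1 kcal/mol (how far the span above reaches from its median); it is the shift's spread that the margin measures: how near either level comes to the true value is another matter. On this step: -29.5 kcal/mol plus 6.9 kcal/mol gives -22.6 kcal/mol; the calculation at B3LYP-D3(BJ)/def2-TZVP has -21.9 kcal/mol; the difference, 0.7 kcal/mol, is inside the margin. B3LYP-D3(BJ)/def2-TZVP puts this step's reaction energy too high: on the same geometries ωB97M-V/def2-TZVP gives -28.6 kcal/mol.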